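What has to be made, and what has to be undone? Both questions can be put to one drawing, `Cl[c:6]1o[cH:7][cH:9][cH:5]1.CC(=O)OC[CH:1]=[O:3]>>CC(=O)OC[C@@H:1]1[C@:6]2(Cl)O[C@@H:7]([CH:9]=[CH:5]2)[O:3]1`. Two new bonds form, C6-C1 and C7-O3. In the drawing, no atom pair loses its bond outright. Bonds already present change as well: C1-O3 drops to a single bond, C6-C5 drops to a single bond, C9-C7 drops to a single bond, and C5-C9 rises to a double bond. At the transition state the reacting atoms form a ring of six atoms, and the calculation has that ring in each of the four members.

What stays fixed from member to member? The furan partner, `Cl[c:6]1[cH:5][cH:9][cH:7]o1`, with its chlorine on C6. What differs, and where does the difference sit? It is the group on C1 of the second partner. C1 is itself one end of the new bond C6-C1, and its neighbour O3 is one end of the new bond C7-O3. The group therefore stands directly on a reacting atom.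

Now the four partners as drawn. In `CC(=O)OC[CH:1]=[O:3]`, C1 carries a methylene carbon bearing one oxygen, the one of the ester group. In `[O:3]=[CH:1]C1OCCO1`, C1 carries a carbon bearing two oxygens, both tied into a ring of five atoms. In `[O:3]=[CH:1]c1ccccc1Cl`, C1 stands on a benzene ring, and the neighbouring ring carbon bears chlorine. In `COC([CH:1]=[O:3])OC`, C1 again carries a carbon bearing two oxygens, this time as two separate methoxy groups. Sorted by the atom next to C1, that makes three kinds: one oxygen on that atom, two oxygens on it, or an atom of a benzene ring.

Does this grouping say anything about the climb? And what else changes along with it? Neither question can be asked of a number until the number has its terms: unless the sentence names something else, read every energy as electronic energy at ωB97M-V/def2-TZVP on geometries from B3LYP-D3(BJ)/def2-SVP in the gas phase and every barrier as measured from the separated molecules. The members are compared by their exo transition states, and the endo ones are left out. The calculation sets the four partners apart, in rising order of the barrier in electronic energy above the separated molecules at ωB97M-V/def2-TZVP//B3LYP-D3(BJ)/def2-SVP in the gas phase: the 1,3-dioxolan-2-yl member, 21.1 kcal/mol, and the dimethoxymethyl member, 22.1 kcal/mol, about the same; the 2-chlorophenyl member, 23.4 kcal/mol; the acetoxymethyl member, 25.0 kcal/mol.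

What has to be known next is how the new bonds stand at the saddle point, and that measure needs its terms too: the bond orders are of Wiberg's kind, in the IAO basis and the charges are IAO charges, at B3LYP-D3(BJ)/def2-SVP. Where on the path does the saddle point lie? Here, the transition state is central in all four members. How evenly do the two new bonds change? In rising order of the synchronicity at the transition state: the 1,3-dioxolan-2-yl member, 0.77; the dimethoxymethyl member, 0.83, and the acetoxymethyl member, 0.84, about the same; the 2-chlorophenyl member, 0.96.

Two members can be examined bond by bond. At the transition state of the 1,3-dioxolan-2-yl member, C6-C1 is further along than C7-O3, and at the transition state of the 2-chlorophenyl member, C6-C1 and C7-O3 are about equally far along. How far have the bonds come in these two? Here the two forming bonds have made 49% of their change in bond order on average at the transition state of the 1,3-dioxolan-2-yl member, and the two forming bonds have made 54% of their change in bond order on average at the transition state of the 2-chlorophenyl member.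

A single atom deserves a question of its own. O3 starts as the carbonyl oxygen and ends in the new ring, bonded to C7. What charge does it carry at the saddle point? In rising order of the charge on O3 at the transition state: the 1,3-dioxolan-2-yl member, -0.50 e; the acetoxymethyl member, -0.47 e, and the dimethoxymethyl member, -0.47 e, and the 2-chlorophenyl member, -0.45 e, about the same.

One quantity remains, and it concerns the two ends of the reaction and leaves the saddle point aside. In rising order of the reaction energy in electronic energy between the separate, relaxed molecules of the two sides at ωB97M-V/def2-TZVP//B3LYP-D3(BJ)/def2-SVP in the gas phase: the 1,3-dioxolan-2-yl member, -3.8 kcal/mol, and the dimethoxymethyl member, -3.8 kcal/mol, about the same; the acetoxymethyl member, -1.5 kcal/mol; the 2-chlorophenyl member, 0.1 kcal/mol. Does the reaction energy go along with the barrier here? Among the four members, in four of the five pairs that differ in both, the lower barrier in electronic energy above the separated molecules at ωB97M-V/def2-TZVP//B3LYP-D3(BJ)/def2-SVP in the gas phase goes with the lower reaction energy between the separate, relaxed molecules of the two sides, in the other one with the higher.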